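`COC(=O)[C:2]#[N+:3][N-:7]C.CC(=O)[N:1]=[C:9]=[S:8]`

The bonds to make are C2-S8 and N7-C9, and the whole change is drawn in `COC(=O)[C:2]#[N+:3][N-:7]C.CC(=O)[N:1]=[C:9]=[S:8]>>COC(=O)[c:2]1[n:3][n:7](C)/[c:9](=[N:1]/C(C)=O)[s:8]1`. On the left, the chain runs C2, N3, N7, with the ester group on C2 and the methyl group on N7. N3 bears a formal plus charge and N7 a formal minus charge. In the second molecule, C9 stands between N1 and S8, and the acetyl group is attached to N1. C2-N3, drawn triple on the left, is drawn double on the right. S8-C9 drops to a single bond. The product holds a five-membered ring.

The step drawn here, read from left to right, is a 1,3-dipolar cycloaddition of a nitrile imine to an isothiocyanate.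

How high is the climb to the saddle point? How far does that height move when the kind of energy changes? And how far does it move when the level changes?

Unless something else is named, barriers are counted from the separated molecules and given in electronic energy, in the gas phase, at ωB97M-V/def2-TZVP//B3LYP-D3(BJ)/def2-SVP. The calculation gives a barrier of 8.8 kcal/mol above the separated molecules, in electronic energy at ωB97M-V/def2-TZVP//B3LYP-D3(BJ)/def2-SVP in the gas phase. With the vibrations brought in, the first stop is a barrier of 9.3 kcal/mol above the separated molecules, in electronic energy with zero-point energy at ωB97M-V/def2-TZVP//B3LYP-D3(BJ)/def2-SVP in the gas phase. Next comes a barrier of 9.1 kcal/mol above the separated molecules, in enthalpy at ωB97M-V/def2-TZVP//B3LYP-D3(BJ)/def2-SVP in the gas phase. The same saddle point then shows a barrier of 21.9 kcal/mol above the separated molecules, in free energy (harmonic, 1 atm) at ωB97M-V/def2-TZVP//B3LYP-D3(BJ)/def2-SVP in the gas phase.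

The treatment of low modes after Grimme places each vibration's entropy between that of a harmonic oscillator and that of a free rotor, closer to the rotor the softer the vibration, while zero-point energy and enthalpy stay harmonic. Treated this way, the step has a barrier of 22.9 kcal/mol above the separated molecules, in free energy (low modes after Grimme, 1 atm) at ωB97M-V/def2-TZVP//B3LYP-D3(BJ)/def2-SVP in the gas phase.

The standard state is the remaining choice, and the calculation reaches a barrier of 20.1 kcal/mol above the separated molecules, in free energy (harmonic, 1 M) at ωB97M-V/def2-TZVP//B3LYP-D3(BJ)/def2-SVP in the gas phase. Its counterpart is a barrier of 21.0 kcal/mol above the separated molecules, in free energy (low modes after Grimme, 1 M) at ωB97M-V/def2-TZVP//B3LYP-D3(BJ)/def2-SVP in the gas phase.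

Now the geometries stay as they are and only the method for the energy changes. Level after level on the same structures (the saddle point and the minima on both sides, from B3LYP-D3(BJ)/def2-SVP), the barrier in electronic energy above the separated molecules in the gas phase reads 5.3 kcal/mol at B3LYP-D3(BJ)/def2-SVP, 10.8 kcal/mol at M06-2X/def2-TZVP, 11.9 kcal/mol at ωB97X-D/def2-TZVP and 8.8 kcal/mol at ωB97M-V/def2-TZVP. Taken one at a time, in electronic energy in the gas phase, the change from B3LYP-D3(BJ)/def2-SVP to M06-2X/def2-TZVP//B3LYP-D3(BJ)/def2-SVP raises the barrier, counted from the separated molecules, by 5.5 kcal/mol. Likewise, in electronic energy in the gas phase, the change from B3LYP-D3(BJ)/def2-SVP to ωB97X-D/def2-TZVP//B3LYP-D3(BJ)/def2-SVP raises the barrier, counted from the separated molecules, by 6.6 kcal/mol.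

Where does the step lead? The step has a reaction energy that comes to -69.9 kcal/mol between the minima at the two ends of the path, in electronic energy at ωB97M-V/def2-TZVP//B3LYP-D3(BJ)/def2-SVP in the gas phase. The path shows a reaction energy that comes to -59.6 kcal/mol between the minima at the two ends of the path, in electronic energy at B3LYP-D3(BJ)/def2-SVP in the gas phase.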